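Let us put the drawings up and take them slowly. On the board stand `CC[C:12](=O)[N:3]=[O:11].[NH3:8]>>CC[C:12](=O)[N:3]([OH:11])[NH2:8]`, our first reaction, and `O[C:4](O)=[O:9].C[C:6](N)=[O:10]>>C[C:6]1(N)[O:9][C:4](O)(O)[O:10]1`, our second reaction. We read each one from left to right and write down what the arrow changes, atom by atom.

We begin with the first reaction. On its left we have `CC[C:12](=O)[N:3]=[O:11]`, a nitroso compound with a propanoyl group: an ethyl chain runs into the carbonyl carbon C12, C12 carries its carbonyl oxygen, and C12 is joined to N3. N3 in turn has a double bond to O11. Its partner is ammonia, `[NH3:8]`, with N8 at the centre and H8 as our name for the one of its three hydrogens that moves. On the right we find `CC[C:12](=O)[N:3]([OH:11])[NH2:8]`. Let us go through it from N3 outward. N3 still holds C12, it now holds N8 as well, and it holds O11 by a single bond. O11 has taken up H8 and has become a hydroxyl group. N8 keeps its other two hydrogens and is now an amino group on N3.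

Now we write down the changes. The N3-N8 bond forms. The O11-H8 bond forms. The N8-H8 bond breaks. The N3-O11 bond drops to a single bond. That makes two bonds that form and one that breaks. H8 goes from N8 to O11, and N8 joins N3 in the same step. As drawn, the ethyl chain and the carbonyl oxygen come through the arrow untouched. At the transition state N3, N8, H8 and O11 form a ring of four atoms, and C12 stands outside that ring.

The level is ωB97M-V/def2-TZVP on geometries from B3LYP-D3(BJ)/def2-SVP in the gas phase throughout; each barrier is counted from the separated molecules. A frequency calculation at B3LYP-D3(BJ)/def2-SVP gives the zero-point and thermal terms; the temperature is 298.15 K. For the first reaction, in kcal/mol: 37.3 in electronic energy, 38.8 with zero-point energy, 37.2 as an enthalpy, 49.2 as a free energy (harmonic, 1 atm), 47.3 as a free energy (low modes after Grimme, 1 M).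

Now the second drawing. Its left side holds carbonic acid, `O[C:4](O)=[O:9]`, with C4 at the centre: two hydroxyl groups on C4 and a double bond to O9. Beside it stands acetamide, `C[C:6](N)=[O:10]`, where C6 bears a methyl group, an amino group and a double bond to O10. The right side shows `C[C:6]1(N)[O:9][C:4](O)(O)[O:10]1`, and here we draw a closed ring. Going round it we meet C6, O9, C4 and O10 and come back to C6: four atoms, carbon and oxygen in turn. Outside the ring C6 keeps its methyl and amino groups, and C4 keeps both hydroxyl groups.

Again we write down the changes. The C6-O9 bond forms. The O10-C4 bond forms. The C6-O10 bond drops to a single bond. The C4-O9 bond drops to a single bond. Each of the two oxygens, O9 and O10, ends up bonded to both C4 and C6. At the transition state the reacting atoms C6, O9, C4 and O10 form a ring of four atoms.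

For the second reaction, in kcal/mol: 40.1 in electronic energy, 40.8 with zero-point energy, 39.9 as an enthalpy, 54.2 as a free energy (harmonic, 1 atm), 51.9 as a free energy (low modes after Grimme, 1 M). From 1 atm to 1 M both free-energy barriers fall by 1.9 kcal/mol at 298.15 K (RT ln 24.46): in each reaction two molecules become one saddle point. What is left of the last step once the standard state is set aside, 0.0 in the first reaction and -0.4 kcal/mol in the second, is the low modes' treatment after Grimme.

Let us stand back and look at the two right-hand sides next to each other. The product of the first reaction is an open chain around a nitrogen, and the product of the second reaction is a ring of four atoms. Both drawings begin with a double bond to oxygen that appears as a single bond on the right: one such bond in the first reaction, two in the second reaction. The new bonds of the first reaction join nitrogen to nitrogen and oxygen to hydrogen, and the new bonds of the second reaction both join carbon to oxygen. Each product carries an amino group: in the first reaction it is the new arrival, in the second reaction a bystander from the start. Hydroxyl groups appear on both right-hand sides too: the first reaction makes its one from the nitroso oxygen, and the second reaction carries its two through the arrow. Side by side on the board, in the first reaction a hydrogen is among the atoms whose bonds form or break, in the second reaction none is; both start from two molecules and end as one; the two are paired because their electronic barriers lie within 5.0 kcal/mol, their heavy atoms within three, they share no molecule and are not of one class. In electronic energy the second reaction's barrier is the higher by 2.8 kcal/mol, in free energy (low modes after Grimme, 1 M) by 4.6 kcal/mol: the gap has grown by 1.8 kcal/mol. Zero-point energy changes the first reaction's barrier less the second's by +0.8, the step to enthalpy by -0.7, the step to free energy by -2.3 and the last step by +0.4 kcal/mol; a plus raises the first reaction's barrier against the second's. No other step moves the gap as far as the step to free energy does; among pairs of this kind (a hydrogen at the changing bonds in one reaction alone; both from two molecules to one) chosen as this one is, computed alike, in which one step leads at all, it is that step in 42 of every 100; what the step to free energy gives, zero-point energy takes back in part. From enthalpy to free energy (harmonic, 1 atm) the second reaction's barrier shifts by +14.3 and the first reaction's by +12.0 kcal/mol; 2.3 kcal/mol lies between the two steps, and the higher one is the second reaction's. The first reaction: translation +10.1, rotation +3.2, vibrations -1.3 kcal/mol: together the step of +12.0 kcal/mol from enthalpy to free energy (harmonic, 1 atm). The second reaction's step from enthalpy to free energy (harmonic, 1 atm), +14.3 kcal/mol, by its parts: +10.8 from translation, +5.4 from rotation, -1.9 kcal/mol from vibrations. The gap between the two steps comes from the motion of whole molecules (translation and rotation), 2.9 kcal/mol; 0.6 kcal/mol of it is taken back by the vibrations; in 82 of 100 pairs of this kind in which this step leads the larger of the two differences comes from the motion of whole molecules. In 67 of 100 pairs of this kind the zero-point step is the lower where a hydrogen is among the atoms whose bonds form or break; in this pair it is the other way round; here every pair of the kind is counted, whichever step leads, and only the two zero-point steps are compared.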